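The bonds to make and to break stand in the labels of `[H]/N=[C:7](\[C:6](N)=O)[NH:3]C>>C[N:3]=[C:7]=N.N[CH:6]=O`: C6-H3 is made, while N3-H3 and C6-C7 are broken, and N3-C7 changes its order. The steps of its class are taken from two public data sets and computed anew: those in which the same pattern of bonds between the same elements forms, breaks and changes in order.

What is the reactant? The molecule `[H]/N=[C:7](/[NH:3]C)[C:6](N)=O` is built on two neighbouring carbons, C6 and C7, joined by a single bond. C6 is the carbonyl carbon of a primary amide: it bears a doubly bonded oxygen and an amino group, and it carries no hydrogen. C7 is the central carbon of an amidine: it bears a doubly bonded nitrogen with one hydrogen of its own, and it bears N3 by a single bond.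

What sits on N3? It has three partners: C7, a methyl group and H3. H3 is the one hydrogen among the reacting atoms, and the methyl group stays on N3 throughout.

Which atoms does the change of bonds join? H3 leaves N3 and goes to C6, an atom two bonds away along the chain N3, C7, C6. At the saddle point H3, N3, C7 and C6 are the reacting atoms, and they form a ring of four atoms. C6-C7 breaks in the same step, and one molecule becomes two.

What is new in the products? The molecule `C[N:3]=[C:7]=N` is methyl carbodiimide. N3-C7 rises to a double bond, and C7 now stands between two doubly bonded nitrogens, with the methyl group on N3 and a hydrogen on the other nitrogen. The molecule `N[CH:6]=O` is formamide. C6 keeps its oxygen and its amino group, and the new bond C6-H3 takes the place of C6-C7.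

Geometries from B3LYP-D3(BJ)/def2-SVP; on them electronic energies in the gas phase, barriers from the minimum at the reactant end of the path. Between M06-2X/def2-TZVP and ωB97M-V/def2-TZVP this step's barrier moves by +0.3 kcal/mol: from 97.3 kcal/mol to 97.6 kcal/mol. Over 175 steps of the class, computed alike, that change has a median of -0.5 kcal/mol; its middle eight tenths run from -2.0 kcal/mol to +0.7 kcal/mol: this step lies inside that span. A small median move, -0.5 kcal/mol: what counts on a next step of this class computed alike is the allowance, 1.5 kcal/mol around the barrier at M06-2X/def2-TZVP with the median added: it held in eight of ten or more of these steps. This step's own sum, 96.8 kcal/mol, misses its barrier at ωB97M-V/def2-TZVP by 0.8 kcal/mol: within the allowance; taken as it is, the barrier at M06-2X/def2-TZVP misses that at ωB97M-V/def2-TZVP by 0.3 kcal/mol; this step is itself among the 175 steps counted.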